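`CO[c:4]1o[cH:5][cH:8][cH:2]1.c1cc(C[CH:3]=[O:9])co1`

The ring in which the bonds change has six atoms: C4, C2, C8 and C5 of `COc1ccco1`, with C3 and O9 of `O=CCc1ccoc1`. The step as drawn for this pair of molecules is `CO[c:4]1o[cH:5][cH:8][cH:2]1.c1cc(C[CH:3]=[O:9])co1>>CO[C@:4]12O[C@H:5]([CH:8]=[CH:2]1)[C@H:3](Cc1ccoc1)[O:9]2`. The new bonds are C5-C3 and C4-O9. C3-O9, C4-C2 and C5-C8 drop to single bonds, and C8-C2 rises to a double bond.

What is changed? The molecule with the five-membered ring carries a methoxy group on C4. In the other member, `CC[c:4]1[cH:2][cH:8][cH:5]o1`, an ethyl group stands in that place, and the aldehyde partner stays as it was. The group thus sits directly on an atom that gains a bond, C4-O9. What does the swap do to the barrier, and what does it do to each new bond?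

Take the barrier now: here the level is ωB97M-V/def2-TZVP//B3LYP-D3(BJ)/def2-SVP in the gas phase, energies are told in electronic energy and a barrier is measured from the separated molecules, save where something else is named. In the calculation, from the ethyl member to the methoxy member the barrier in electronic energy above the separated molecules at ωB97M-V/def2-TZVP//B3LYP-D3(BJ)/def2-SVP in the gas phase goes down by 6.7 kcal/mol, from 20.5 kcal/mol to 13.8 kcal/mol.

Next comes the new bond on the atom that carries the group. How long is C4-O9 at each saddle point? In the optimised structures, C4-O9 at the transition state of the methoxy member, 2.15 Å, is longer than that bond at the transition state of the ethyl member, 2.03 Å.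

The next bond to ask about is C5-C3, at the other end of the ring, with C5 joined to C4 through the ring oxygen. How long is it? The computed structures have C5-C3 at 1.85 Å at the transition state of the ethyl member, beside C5-C3 at 1.82 Å at the transition state of the methoxy member.

That leaves the balance between the two. By bond order is meant the Wiberg bond order in the IAO basis, at B3LYP-D3(BJ)/def2-SVP. Which of the new bonds has come further in each member? In the calculation, C5-C3 is further along than C4-O9 at the transition state of the methoxy member, and C5-C3 is further along than C4-O9 at the transition state of the ethyl member.

How far have the two come on average? On the calculation's count, the mean share of their change in bond order that the two forming bonds have made at the transition state of the ethyl member, 51%, and that at the transition state of the methoxy member, 47%, are about the same.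

How evenly do they change? By the same calculation, the synchronicity at the transition state of the ethyl member, 0.75, is larger than that at the transition state of the methoxy member, 0.60.

Where on the path does the saddle point stand? The transition state is central in both members.

Where does the step end? Computed for the two sides of the step, the reaction energy in electronic energy between the separate, relaxed molecules of the two sides at ωB97M-V/def2-TZVP//B3LYP-D3(BJ)/def2-SVP in the gas phase for the ethyl member, -1.6 kcal/mol, is higher than that for the methoxy member, -7.0 kcal/mol.

Does the C4-O9 distance go along with the barrier here?

In this pair the lower barrier in electronic energy above the separated molecules at ωB97M-V/def2-TZVP//B3LYP-D3(BJ)/def2-SVP in the gas phase goes with the longer C4-O9 distance at the transition state.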